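`CC[C:7]#[N+:9][N-:8]C.CC(=O)N[C:3](C)=[CH2:1]`

Two bonds have to be made, C7-C1 and N8-C3, and the reaction as drawn is `CC[C:7]#[N+:9][N-:8]C.CC(=O)N[C:3](C)=[CH2:1]>>CC[C:7]1=[N:9][N:8](C)[C@:3](C)(NC(C)=O)[CH2:1]1`. As drawn, from left to right, this step is a 1,3-dipolar cycloaddition of a nitrile imine to an alkene.

Here is what can be read off the drawing before asking the calculation anything. In `CC[C:7]#[N+:9][N-:8]C` the chain of three atoms runs C7, N9, N8: C7 carries the ethyl group and is triple-bonded to N9, N9 is drawn with a plus sign, and N8 is drawn with a minus sign and carries the methyl group. In `[CH2:1]=[C:3](C)NC(C)=O` the double bond runs from the methylene end C1 to C3, and C3 carries a methyl group and the amide nitrogen. C7 joins C1 and N8 joins C3, so the chain and the alkene close on each other. The drawn product `CC[C:7]1=[N:9][N:8](C)[C@:3](C)(NC(C)=O)[CH2:1]1` holds a five-membered ring with two neighbouring nitrogens. Going round it from C7, the atoms are N9, N8, C3 and C1. No bond is lost outright. C1-C3 drops to a single bond, and C7-N9, drawn triple in the one partner, stands double in the ring. C3 ends up with four different groups on it: the methyl group, the amide nitrogen, N8 and C1.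

Anyone planning this reaction wants the height of the climb, the place of the top on the path, and the energy that comes out at the product end. To put numbers on that, energies are given in electronic energy at B3LYP-D3(BJ)/def2-SVP in the gas phase and a barrier is counted from the complex of the two partners, unless something else is named. For the bonds, by bond order is meant the Wiberg bond order in the IAO basis, by charge the IAO charge.

Watch C7 with C1 and N8 with C3: the point at 1% of the stretch of the path in which the bonds change has an electronic energy at B3LYP-D3(BJ)/def2-SVP in the gas phase of 12.5 kcal/mol above the complex of the two partners, with 2.64 Å for C7-C1 (bond order 0.06), 2.81 Å for N8-C3 (0.04).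

Where does the transition state lie? 25% of the stretch of the path in which the bonds change lies before the transition state. How high does it stand? The climb comes out as a barrier that comes to 15.7 kcal/mol above the complex of the two partners, in electronic energy at B3LYP-D3(BJ)/def2-SVP in the gas phase. Beside it stands a barrier that comes to 17.5 kcal/mol above the complex of the two partners, in electronic energy at ωB97M-V/def2-TZVP//B3LYP-D3(BJ)/def2-SVP in the gas phase. How early or late is that transition state? At the transition state the two forming bonds stand, on average, at 21% of their change in bond order; under 40% counts as early and over 60% as late, so it is early; the per cent of the stretch measures something else, the place on the way. The path has a single stage.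

Now look again at C7, C1, N8 and C3: the point at 51% of the stretch of the path in which the bonds change has an electronic energy at B3LYP-D3(BJ)/def2-SVP in the gas phase of 4.7 kcal/mol above the complex of the two partners, with 1.87 Å for C7-C1 (bond order 0.71), 2.35 Å for N8-C3 (0.40). From the point at 51% of that stretch the energy has 54.0 kcal/mol yet to fall to the minimum at the product end of the path. The calculation gives a reaction energy of -49.3 kcal/mol between the minima at the two ends of the path, in electronic energy at B3LYP-D3(BJ)/def2-SVP in the gas phase. With the geometries unchanged, a better level, ωB97M-V/def2-TZVP, gives this step a reaction energy of -58.8 kcal/mol.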